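`[OH+]=C([C:6](Cl)=[CH2:7])/[CH:2]=[CH:8]/c1ccccc1`

Start with the bonds to be made and broken, and find them by the labels C2, C6, C7 and C8 in this reaction: `[OH+]=C([C:6](Cl)=[CH2:7])/[CH:2]=[CH:8]/c1ccccc1>>OC1=[CH:2][C@@H:8](c2ccccc2)[CH2:7][C+:6]1Cl`. The step drawn here, read from left to right, is a Nazarov cyclisation. Which bond has to be made? One, C7-C8, and you will find no bond that has to be broken outright. C6-C7 drops to a single bond, and in the same step C2-C8 drops to a single bond.

What do you have on the left? Trace the carbon chain from end to end: C7, C6, an unlabelled middle carbon, C2, C8. That gives you five carbons in a row. The middle carbon has a double bond to an oxygen, and as drawn this oxygen bears one hydrogen and the positive charge. On each side of the middle carbon stands a carbon-carbon double bond. What sits on these two double bonds? C6 bears a chlorine, and C7 is a methylene end with two hydrogens. C2 bears one hydrogen, and C8 bears one hydrogen and a phenyl ring. Across C2-C8, the phenyl ring and the middle carbon stand trans.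

And on the right? The new bond C7-C8 closes a five-membered ring. C8 is now a stereocentre, bearing its hydrogen and the phenyl ring. The oxygen is a hydroxyl group, and its ring carbon has a double bond to C2. Where is the positive charge now? As drawn, it stands on C6, beside the chlorine.

Both barriers are electronic energies in the gas phase, counted from the reactant at its lowest located minimum, on geometries from B3LYP-D3(BJ)/def2-SVP. 24.7 kcal/mol at B3LYP-D3(BJ)/def2-SVP, 23.9 kcal/mol at B3LYP-D3(BJ)/def2-TZVP: this step's barrier moves by -0.8 kcal/mol between the two. Eight of ten of the 130 steps of its class computed alike show a move between -1.5 kcal/mol and +0.2 kcal/mol, with a median of -0.4 kcal/mol: this step lies inside that span. Between B3LYP-D3(BJ)/def2-SVP and B3LYP-D3(BJ)/def2-TZVP the class's median move is small, -0.4 kcal/mol: on a next step of this class computed alike it is the allowance that counts: 1.1 kcal/mol around the barrier at B3LYP-D3(BJ)/def2-SVP with the median added, as in eight of ten or more of these steps. On this step itself 24.7 kcal/mol with the median added gives 24.3 kcal/mol, 0.4 kcal/mol from the 23.9 kcal/mol at B3LYP-D3(BJ)/def2-TZVP: within that allowance; without the median added the miss is 0.8 kcal/mol; this step is itself among the 130 steps counted.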